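`[CH:5]#[N+:3][O-:1].CCN(C)[C:4]#[N:2]>>CCN(C)[c:4]1[o:1][n:3][cH:5][n:2]1`

`Br[C:5]#[N+:3][O-:1].CCN(C)[C:4]#[N:2]>>CCN(C)[c:4]1[o:1][n:3][c:5](Br)[n:2]1`

As drawn, from left to right, either reaction is a 1,3-dipolar cycloaddition of a nitrile oxide to a cyano group.

A single group separates the two structures: the hydrogen member carries a hydrogen atom on C5 of the nitrile oxide, and the bromo member carries a bromine atom on that carbon. In each member the nitrile oxide is the chain C5, N3, O1, drawn with a triple bond between C5 and N3, a formal positive charge on N3 and a formal negative charge on O1. The partner is one and the same molecule in both members: a cyanamide whose cyano group, C4 triple-bonded to N2, is attached through C4 to an amine nitrogen bearing an ethyl group and a methyl group. Two bonds form, C5-N2 and O1-C4, and none is drawn as breaking. C5-N3 and N2-C4, each drawn triple in the reactants, end up as bonds of the new ring. The varied group stands directly on a reacting atom: C5 is one end of the new C5-N2 bond. Each product is a five-membered ring running O1, N3, C5, N2, C4, an oxadiazole with the ethylmethylamino group on C4 and, on C5, hydrogen in the hydrogen member and bromine in the bromo member.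

Two barriers that lie 1.0 kcal/mol or less apart count as too close to call; every barrier below is an electronic energy at B3LYP-D3(BJ)/def2-SVP; a barrier means, for both members, the height above the separated molecules; the geometries come from the gas phase for both media. The barriers in the gas phase are 9.5 kcal/mol for the hydrogen member and 7.0 kcal/mol for the bromo member; the gap is 2.5 kcal/mol, and the lower barrier is the bromo member's. In a conductor-like polarizable continuum model of acetonitrile the calculation gives 14.6 kcal/mol for the hydrogen member and 11.8 kcal/mol for the bromo member; the bromo member's is the lower by 2.8 kcal/mol. The change from the gas phase to the conductor-like model of acetonitrile moves the hydrogen member's barrier by +5.1 kcal/mol and the bromo member's by +4.8 kcal/mol; the bromo member's barrier less the hydrogen member's makes a gap of -2.5 kcal/mol before the change and of -2.8 kcal/mol after, a move of 0.3 kcal/mol. With 60 pairs of 45 reactions of this class counted, the median size of a barrier's move is 4.0 kcal/mol, that of a gap's move 0.2 kcal/mol; 0.7 kcal/mol or less holds for eight of ten gaps; the order that is called in the gas phase, in 44 pairs, stands in the conductor-like model of acetonitrile in 38, is turned round in none and is too close to call in 6; the count holds this pair too. Turning to a further pair of the class, the gap in the conductor-like model of acetonitrile is usually found within 0.7 kcal/mol of the gap in the gas phase; a barrier by itself moves by 4.0 kcal/mol in the median, at least twice as far as a gap (0.2 kcal/mol); what is counted is how the change of medium carries through a pair, not the error of the continuum model. Here the gap moves by 0.3 kcal/mol and so lies within the 0.7 kcal/mol that eight of ten keep; and the order stands: the lower barrier is the bromo member's in the gas phase and in the conductor-like model of acetonitrile.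

How often such an estimate holds was counted on some computed cases of the class; for further cases it may hold less often.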